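A: At the reactant end of the path stands `C1CC1C1CC[C:7](=[O+:3][O-:4])[CH2:1]C1`. The carbon ring is six-membered and carries a cyclopropyl group.

B: Where are the reacting atoms?

A: C7 is a member of that ring. It is double-bonded to O3, and O3 carries O4 as its other neighbour. The drawing puts a formal plus charge on O3 and a formal minus charge on O4.

B: And the hydrogen?

A: H1 sits on C1, the ring carbon next to C7. O4 holds no hydrogen at this end. Along the chain, H1 is bonded to C1, C1 to C7, C7 to O3 and O3 to O4.

B: Write the change out.

A: The reaction as drawn is `C1CC1C1CC[C:7](=[O+:3][O-:4])[CH2:1]C1>>C1CC1[C@@H]1CC[C:7]([O:3][OH:4])=[CH:1]C1`.

B: Which bonds does that touch?

A: H1-O4 forms and H1-C1 breaks. C1-C7 rises to a double bond. C7-O3 drops to a single bond. The formal charges are gone on the right-hand side, and the cyclopropyl group appears the same on both sides.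

B: How do you name the step?

A: As drawn, from left to right, this step is a 1,4-shift of a hydrogen from the syn alkyl group of a carbonyl oxide to its end oxygen.

B: Then the open matters are where the transition state lies, how high it stands and how far the two bonds have come there. What do the numbers refer to?

A: In what comes next, unless something else is named, an energy here is an electronic energy at B3LYP-D3(BJ)/def2-SVP in the gas phase and a barrier is counted from the minimum at the reactant end of the path. By bond order is meant the Wiberg bond order in the IAO basis.

B: Take H1, between C1 and O4. Where do these three atoms stand on the climb?

A: Once 25% of the stretch of the path in which the bonds change lies behind, the electronic energy at B3LYP-D3(BJ)/def2-SVP in the gas phase has come to 10.1 kcal/mol above the minimum at the reactant end of the path; H1-O4 measures 1.69 Å (bond order 0.14), H1-C1 measures 1.16 Å (0.75).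

B: Where does the transition state lie?

A: The transition state is reached at 41% of the stretch of the path in which the bonds change.

B: How high does it stand?

A: The calculation finds a barrier that comes to 15.2 kcal/mol above the minimum at the reactant end of the path, in electronic energy at B3LYP-D3(BJ)/def2-SVP in the gas phase. Alongside stands a barrier that comes to 14.9 kcal/mol above the minimum at the reactant end of the path, in electronic energy at ωB97M-V/def2-TZVP//B3LYP-D3(BJ)/def2-SVP in the gas phase.

B: Is that transition state early, central or late?

A: Early or late is judged here by the bond orders: on average the two forming and breaking bonds have come 42% of their way at the transition state (early under 40%, late over 60%), which makes it central; the place on the way, in per cent of the stretch, is a second measure. The path runs in one stage.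

B: Past the transition state, what do H1-O4 and H1-C1 show?

A: Once 96% of the stretch of the path in which the bonds change lies behind, the electronic energy at B3LYP-D3(BJ)/def2-SVP in the gas phase has come to 10.8 kcal/mol below the minimum at the reactant end of the path; H1-O4 measures 0.98 Å (bond order 0.80), H1-C1 measures 2.01 Å (0.05). At 96% of that stretch the path is not yet at its end: the energy there lies 7.4 kcal/mol above the minimum at the product end of the path. The calculation gives a reaction energy of -18.2 kcal/mol between the minima at the two ends of the path, in electronic energy at B3LYP-D3(BJ)/def2-SVP in the gas phase.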